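The bonds that have to be made and broken can be read off the drawing: `C[N:3]=[N+:4]=[N-:6].c1coc([C:8]#[CH:9])n1>>C[n:3]1[n:4][n:6][c:8](-c2ncco2)[cH:9]1`. The step drawn here, read from left to right, is a 1,3-dipolar cycloaddition of an azide to an alkyne. Two new bonds are needed, N3-C9 and N6-C8, and no pair of atoms bonded on the left comes apart on the right. The left side holds two molecules. One is methyl azide, a chain of three nitrogens, N3, N4 and N6, with the methyl group on N3 and, as drawn, a formal positive charge on N4 and a formal negative charge on N6. The other is an alkyne whose triple bond runs between C8 and C9: C9 is the terminal carbon and carries a hydrogen, and C8 carries an oxazole ring, attached through the ring carbon that lies between the ring oxygen and the ring nitrogen. The right side holds one molecule, a triazole, whose ring of five atoms is N3, N4, N6, C8 and C9. N3-C9 joins the methyl-bearing nitrogen to the hydrogen-bearing carbon, and N6-C8 joins the negatively charged end nitrogen to the oxazole-bearing carbon. The formal charges are gone on the right. C9-C8, drawn triple in the alkyne, and N3-N4 and N4-N6, drawn double in the azide, stand in the product as bonds of the neutral ring.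

A single level serves throughout, B3LYP-D3(BJ)/def2-SVP in the gas phase, for geometries and harmonic frequencies too; both reaction energies are taken between the separate, relaxed molecules of the two sides, the reactant side's energy being taken off the product side's; throughout this class two molecules become one. This step's reaction energy: -78.3 kcal/mol in electronic energy, -73.4 kcal/mol with zero-point energy; the correction is +4.9 kcal/mol. The correction is a change in zero-point energy, the energy that every vibration keeps even at absolute zero: where two molecules join, part of their translation and rotation turns into new vibrations, which add to the product side's zero-point energy. Taking every class together, over 22,029 computed steps in which two molecules become one, none larger than 28 non-hydrogen atoms, the middle one of the corrections is +4.5 kcal/mol; four in five stay between +3.4 kcal/mol and +5.6 kcal/mol; where no class is known, add 4.5 kcal/mol to the electronic reaction energy and keep a margin of 1.1 kcal/mol. That count is mostly of cycloadditions, though, and a whole class of any kind can lie outside its margin. Counting this class alone, 427 steps give a median correction of +4.9 kcal/mol, four in five between +4.3 kcal/mol and +5.3 kcal/mol; this step's own correction lies inside that range. On a further step of the class the estimate of the reaction energy with zero-point energy is its electronic reaction energy plus 4.9 kcal/mol, give or take 0.6 kcal/mol (how far that range reaches from its median); a margin here is on the correction alone, not on the reaction energy's own accuracy. The coarser rule, worked on this step, gives -73.8 kcal/mol where the calculation has -73.4 kcal/mol: 0.4 kcal/mol apart, inside the coarser rule's margin of 1.1 kcal/mol. With the class's median, -78.3 kcal/mol plus 4.9 kcal/mol, the estimate for this step, -73.4 kcal/mol, meets the computed value to the tenth; on this step the class's rule is the closer of the two.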